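I begin with what the forecaster had in hand. It had the drawn structures, the bonds that change, the level and the medium. It had no number of the calculation.

I look at the same drawing, `[H]/N=[C:5](C)/[C:6](O)=[CH:7]\[OH:3]>>[H]/N=[C:5](/C)[OH:3].O[C:6]#[CH:7]`. The reactant is `[H]/N=[C:5](C)/[C:6](O)=[CH:7]\[OH:3]`. C5 is the imine carbon and carries a methyl group. C6 sits next to it and bears a hydroxyl group. C7 is doubly bonded to C6 and holds the hydroxyl oxygen O3. The products are `[H]/N=[C:5](/C)[OH:3]` and `O[C:6]#[CH:7]`. So I mark the changes. C5-O3 forms. C6-C5 breaks. C7-O3 breaks. The four reacting atoms C5, C6, C7 and O3 make a ring of four atoms at the saddle point. One molecule stands on the left, two on the right.

Now the forecaster's reasoning. The forecaster judged a four-centre shift of this kind to be electronically disfavoured. It reasoned that the imine nitrogen and the hydroxyl group on C6 could steady partial charges, but that this would only soften an intrinsically high barrier. So a very high barrier was expected. The forecaster held that the alkyne fragment is a high-energy species, so that the products should lie above the reactant. It concluded that the transition state should look like the products and should therefore be late. The forecaster pictured the new bond to O3 as largely made and the old bond to O3 as substantially stretched. It expected the breaking distance to be somewhat the shorter of the two.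

I turn to the geometry. The saddle point of the calculation shows 1.59 Å for C5-O3 and 1.65 Å for C6-C5 and 1.99 Å for C7-O3 at the transition state. The guess that the breaking C7-O3 distance would be shorter than the forming C5-O3 distance does not hold.

Next I ask how far each bond has come. I fix the terms: the bond orders are of Wiberg's kind, in the IAO basis and the charges are IAO charges, at B3LYP-D3(BJ)/def2-SVP on the data set's geometries. On the two bonds to oxygen: C5-O3 stands at 64% of its change in bond order at the transition state, and C7-O3 stands at 66% of its change in bond order. On the carbon-carbon bond: C6-C5 stands at 35% of its change in bond order. The calculation also gives a bond order of 1.96 for C6-C7. Over the set: on average the three forming and breaking bonds stand at 55% of their change in bond order.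

Now I need energies. I fix the convention: barriers are counted from the reactant as the data set optimised it on its own; unless something else is named they are given in electronic energy, in the gas phase, at B3LYP-D3/TZVP. The energies are the RGD1 data set's own, at B3LYP-D3/TZVP; the set assigned the saddle point to this reaction with a trained classifier and reports no path followed from it at a DFT level; bond orders and charges are ours, at B3LYP-D3(BJ)/def2-SVP on the data set's geometries. The calculation gives a barrier of 83.4 kcal/mol in electronic energy at B3LYP-D3/TZVP in the gas phase (above the reactant as the data set optimised it on its own). For the balance of the two sides it gives a reaction energy of 26.7 kcal/mol in electronic energy at B3LYP-D3/TZVP in the gas phase (between the molecules of the two sides, each as the data set optimised it on its own). For the back reaction it gives a 56.8 kcal/mol reverse barrier in electronic energy at B3LYP-D3/TZVP in the gas phase (above the separate products, each as the data set optimised it on its own).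

I go through the guesses one by one. On the height: the blind forecast of 68.0 kcal/mol for the barrier in electronic energy at B3LYP-D3/TZVP in the gas phase (above the reactant as the data set optimised it on its own) came out 15.4 kcal/mol too low. On the forming bond: the blind forecast of 1.95 Å for C5-O3 at the transition state came out 0.36 Å too long. On the breaking bond to oxygen: the forecast of 1.85 Å for C7-O3 came out 0.14 Å too short, which counts as a hit. On the look of the saddle point: the blind forecast that the transition state would be late does not hold: this is a central transition state.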